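`COC(OC)[C:7]1=[CH:8][C@@H:10]2[CH:6]=[CH:3][C@H:2]1[CH2:4][CH2:11]2`

C10-C11 and C2-C4 are the two bonds that have to be broken in `COC(OC)[C:7]1=[CH:8][C@@H:10]2[CH:6]=[CH:3][C@H:2]1[CH2:4][CH2:11]2>>COC(OC)[c:7]1[cH:8][cH:10][cH:6][cH:3][cH:2]1.[CH2:4]=[CH2:11]`. As drawn, from left to right, this step is a retro-Diels-Alder loss of an alkene from a bicyclooctadiene to an arene.

No bond forms here between atoms that were unbonded in the reactant. The reactant is a bicyclic diene with two bridgehead carbons, C2 and C10, each bearing one hydrogen and joined to each other by three bridges. One bridge is saturated: the methylene carbons C4 and C11, with C4 on C2 and C11 on C10. The second is the double bond C3-C6, with C3 on C2 and C6 on C10, and each of its carbons bears one hydrogen. The third is the double bond C7-C8, with C7 on C2 and C8 on C10. C8 bears one hydrogen, while C7 carries the dimethoxymethyl group, whose central carbon holds one hydrogen and two methoxy groups. As drawn, C2, C7, C8, C10, C6 and C3 make up a six-membered ring, and the saturated bridge spans it between C2 and C10.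

Breaking C10-C11 and C2-C4 releases the saturated bridge as ethene: C4-C11 rises to a double bond, and each of its carbons bears two hydrogens. The six-membered ring remains as a benzene ring. In it, C10-C8, C10-C6, C7-C2 and C2-C3 gain double-bond character, whereas C8-C7 and C3-C6 give up double-bond character. The two stereocentres at C2 and C10 are gone, and the dimethoxymethyl group stays on C7 as the ring's one substituent.

Counted from the reactant at its lowest located minimum: electronic energies, gas phase, geometries from B3LYP-D3(BJ)/def2-SVP throughout. 29.4 kcal/mol at B3LYP-D3(BJ)/def2-SVP, 26.9 kcal/mol at B3LYP-D3(BJ)/def2-TZVP: this step's barrier moves by -2.5 kcal/mol between the two. Over 112 steps of the class, computed alike, that change has a median of -2.5 kcal/mol; its middle eight tenths run from -2.8 kcal/mol to -2.1 kcal/mol: this step lies inside that span. What to allow for on a next step of this class computed alike: 0.4 kcal/mol around the barrier at B3LYP-D3(BJ)/def2-SVP with the class's median added, as in eight of ten or more of these steps. For this step too the sum came within the allowance: 26.9 kcal/mol, 0.0 kcal/mol from its barrier at B3LYP-D3(BJ)/def2-TZVP; taken as it is, the barrier at B3LYP-D3(BJ)/def2-SVP misses that at B3LYP-D3(BJ)/def2-TZVP by 2.5 kcal/mol; this step is one of the 112 steps counted. On the same geometries the more reliable ωB97M-V/def2-TZVP gives this step a barrier of 35.8 kcal/mol.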